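`N#Cc1ccc([C:6]2=[CH:3][CH2:1][S:8][CH:5]=[CH:2]2)cc1`

Note to self: start from the drawing. The reactant ring has six atoms: C1, C3, C6, C2, C5 and S8. A phenyl ring with a cyano group at its para position hangs on C6, and C6 is the one ring carbon with a substituent. C1 is the methylene carbon, joined to S8 and C3, and S8 also joins C5. The reaction as drawn: `N#Cc1ccc([C:6]2=[CH:3][CH2:1][S:8][CH:5]=[CH:2]2)cc1>>N#Cc1ccc(/[C:6]([CH:3]=[CH2:1])=[CH:2]/[CH:5]=[S:8])cc1`.

As drawn, from left to right, this step is a six-electron ring opening of a 2H-thiopyran, in which the bond from sulfur to the saturated ring carbon breaks, to an open-chain thiocarbonyl compound with a cis middle double bond.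

Reading across the drawing, S8-C1 breaks and no new sigma bond closes. S8-C5 rises to a double bond, C1-C3 rises to a double bond, and C6-C2 rises to a double bond. C3-C6 drops to a single bond, and C2-C5 drops to a single bond. The phenyl ring stays on C6, now a carbon of the middle double bond of the chain.

Open questions: how high is the saddle point between these two structures? What does the reaction energy come to? And how far do both numbers differ from one level to the next? The saddle point and the minima on both sides were optimised at B3LYP-D3(BJ)/def2-SVP, and every other level in these notes is a single point on those geometries.

Ground rule: the level is B3LYP-D3(BJ)/def2-SVP in the gas phase and the energies are given in electronic energy, unless something else is named; a barrier is counted from the reactant at its lowest located minimum. For the geometry's own level, the calculation gives a 25.2 kcal/mol barrier at B3LYP-D3(BJ)/def2-SVP in the gas phase, in electronic energy, above the reactant at its lowest located minimum. The product side comes with a reaction energy of 15.3 kcal/mol at B3LYP-D3(BJ)/def2-SVP in the gas phase, in electronic energy, between the reactant and the product, each at its lowest located minimum.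

Now the single points, one functional at a time. Here the saddle point stands at a 31.5 kcal/mol barrier at M06-2X/6-31G(d)//B3LYP-D3(BJ)/def2-SVP in the gas phase, in electronic energy, above the reactant at its lowest located minimum. The ring-opened product comes with a reaction energy of 18.5 kcal/mol at M06-2X/6-31G(d)//B3LYP-D3(BJ)/def2-SVP in the gas phase, in electronic energy, between the reactant and the product, each at its lowest located minimum. For the shift, in electronic energy in the gas phase, the change from B3LYP-D3(BJ)/def2-SVP to M06-2X/6-31G(d)//B3LYP-D3(BJ)/def2-SVP raises the barrier, counted from the reactant at its lowest located minimum, by 6.3 kcal/mol.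

Next, that functional stays and the basis set changes. The saddle point now has a 30.9 kcal/mol barrier at M06-2X/6-311+G(d,p)//B3LYP-D3(BJ)/def2-SVP in the gas phase, in electronic energy, above the reactant at its lowest located minimum. On the product side the computed figure is a reaction energy of 18.0 kcal/mol at M06-2X/6-311+G(d,p)//B3LYP-D3(BJ)/def2-SVP in the gas phase, in electronic energy, between the reactant and the product, each at its lowest located minimum. As for the shift here, in electronic energy in the gas phase, the change from B3LYP-D3(BJ)/def2-SVP to M06-2X/6-311+G(d,p)//B3LYP-D3(BJ)/def2-SVP raises the barrier, counted from the reactant at its lowest located minimum, by 5.7 kcal/mol.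

Last comes another functional with another basis set at once. The same saddle point carries a 30.9 kcal/mol barrier at PBE0-D3(BJ)/def2-TZVP//B3LYP-D3(BJ)/def2-SVP in the gas phase, in electronic energy, above the reactant at its lowest located minimum. For the open chain, the entry is a reaction energy of 20.9 kcal/mol at PBE0-D3(BJ)/def2-TZVP//B3LYP-D3(BJ)/def2-SVP in the gas phase, in electronic energy, between the reactant and the product, each at its lowest located minimum. And the shift for this one: in electronic energy in the gas phase, the change from B3LYP-D3(BJ)/def2-SVP to PBE0-D3(BJ)/def2-TZVP//B3LYP-D3(BJ)/def2-SVP raises the barrier, counted from the reactant at its lowest located minimum, by 5.7 kcal/mol.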